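In `C/[N:2]=[N+:3](\C)[N-:5]C(=O)C(F)(F)F.CO[C:9]#[CH:8]>>CO[C:9]1=[CH:8][N:5](C(=O)C(F)(F)F)[N:3](C)[N:2]1C`, two bonds have to be made and none has to be broken outright: N2-C9 forms between the methyl-bearing end nitrogen of the dipole and the methoxy-bearing carbon of the alkyne, and N5-C8 forms between the acylated end nitrogen and the terminal carbon. One partner is an azimine, a chain of three nitrogens. In it, N2 carries a methyl group and is drawn with a double bond to N3, which carries another methyl group and the formal positive charge. N5 is joined to N3 and carries the formal negative charge and a trifluoroacetyl group, whose carbonyl carbon is bonded directly to N5. The other partner is methoxyacetylene, a terminal alkyne: C9 carries the methoxy group through its oxygen, C8 carries a hydrogen, and a triple bond joins the two carbons. In the same step, N2-N3 drops to a single bond and C9-C8 drops to a double bond. The drawn product is an uncharged ring of five atoms with three adjacent nitrogens; C9 now bears the methoxy group and N2, while C8 bears its hydrogen and N5.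

46 reactions that we have computed ourselves make up a card (a summary in numbers, counted over reactions of one class) of this reaction's class: each is, as drawn, a 1,3-dipolar cycloaddition of an azimine to an alkyne; all of them pair an azimine that bears methyl groups on its middle nitrogen and one end nitrogen and a group on the other, with a terminal alkyne; for each the path counted is the one that bonds the substituted carbon of the alkyne to the methyl-bearing end nitrogen of the dipole; their size: 15 to 19 non-hydrogen atoms in all. The level is ωB97M-V/def2-TZVP//B3LYP-D3(BJ)/def2-SVP in the gas phase, the energies are electronic, and a barrier counts from the separated molecules. The card's barriers have a median of 13.3 kcal/mol; eight of ten lie between 10.8 kcal/mol and 17.9 kcal/mol. As an estimate for a member left out, the median of the others has a mean absolute error of 2.4 kcal/mol; for 48% of the members it lies within two kcal/mol. For this reaction, left out of the count, the card says 13.3 kcal/mol. Computed for this reaction itself, the barrier is 10.8 kcal/mol. Against the card's middle eight tenths this barrier lies at the span's lower edge, within 0.1 kcal/mol of that end. The estimate missed by 2.5 kcal/mol, too high; that is about as large as the card's mean error of 2.4 kcal/mol. At the saddle point, N2-C9 spans 2.08 Å to 2.27 Å over the card's middle eight tenths, is estimated at 2.14 Å and calculated at 2.08 Å; N5-C8 spans 2.05 Å to 2.25 Å over the card's middle eight tenths, is estimated at 2.16 Å and calculated at 2.27 Å. In the calculation N5-C8 is the longer of the two forming bonds; the estimate has them equally long to within 0.03 Å.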